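Bonds to keep straight in `CC(=O)[N-:2]/[N+:4](C)=[N:6]/C.C[C:1]#[C:7]c1ncco1>>CC(=O)[N:2]1[N:4](C)[N:6](C)[C:1](C)=[C:7]1c1ncco1`: N6-C1 forms and N2-C7 forms, and those are the two new ones. N6-N4 drops to a single bond. C1-C7 is a triple bond in the starting molecule and a double bond in the product. N4-N2 is drawn as a single bond on both sides. Nothing breaks outright: every atom of both starting molecules ends up in the one product.

The step drawn here, read from left to right, is a 1,3-dipolar cycloaddition of an azimine to an alkyne.

Now the pieces, one at a time. The three-nitrogen molecule is `C/[N:6]=[N+:4](\C)[N-:2]C(C)=O`, with its chain running N2, N4, N6. N2 carries the formal negative charge and the acetyl group, which puts a carbonyl carbon directly on that nitrogen. N4, the middle nitrogen, carries the formal positive charge and a methyl group. N6 is double-bonded to N4 and carries a methyl group of its own. The two ends of the chain therefore differ: acetyl at N2, methyl at N6.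

The other molecule is `C[C:1]#[C:7]c1ncco1`, and its two ends differ as well. C1 carries a methyl group. C7 carries an oxazole ring, a five-membered ring of three carbons, one nitrogen and one oxygen. That ring is joined to C7 through the carbon standing between the ring nitrogen and the ring oxygen, so both ring heteroatoms sit two bonds from C7.

The pairing as drawn puts N6, the methyl end of the chain, on C1, the methyl-bearing carbon. N2, the acetyl end, goes onto C7, the oxazole-bearing carbon.

The product is `CC(=O)[N:2]1[C:7](c2ncco2)=[C:1](C)[N:6](C)[N:4]1C`. Its new five-membered ring runs N2, N4, N6, C1, C7 and back to N2: three nitrogens in a row, then two carbons joined by the double bond. The formal charges are gone from the drawing. Every substituent stays where it was: acetyl on N2, methyl on N4, on N6 and on C1, oxazole on C7. None of the oxazole atoms is among the labelled ones.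

At the saddle point the reacting atoms, N2, N4, N6, C1 and C7, form a ring of five atoms.

Energies are electronic, at B3LYP-D3(BJ)/def2-SVP in the gas phase, counted from the complex of the two partners; how far a bond has come means the share made of its change in Wiberg bond order between the path's two ends. The barrier comes to 19.4 kcal/mol, the reaction energy to -52.1 kcal/mol. The saddle point in numbers: N6-C1 2.06 Å (bond order 0.38) and N2-C7 2.27 Å (bond order 0.24). The 158 steps of its class, computed alike, have a median of 30% for how far the two forming bonds have come at the saddle point, and eight of ten lie between 28% and 32%; here it is 29% on the mean: this step lies at the lower edge of that span, within a point of its end. Of these steps the half with a reaction energy of -51.5 kcal/mol or under has its saddle points at a median of 29%, the other half at 30%: within a point of each other: in this class the two halves do not part; this step is of the more downhill half. Three classes, computed alike and ordered by their median reaction energies, each with that median and, behind it, the median of how far the bonds have come at its saddle points: this step's own class, 158 steps: -51.5 kcal/mol, 30%; 299 steps of the kind a 1,3-dipolar cycloaddition of a sulfine (a thiocarbonyl oxide) to an alkene: -30.6 kcal/mol, 37%; 73 steps of the kind a 1,5-shift of an acyl group between the two oxygens of an enol ester of a 1,3-dicarbonyl compound: +0.3 kcal/mol, 50%. In this step's class the bonds have come within 2 points of the class's median in eight of ten or more of the steps: so much to allow for on a next step of the class. At the more reliable ωB97M-V/def2-TZVP the median reaction energy for the 1,3-dipolar cycloaddition of a sulfine to an alkene would be about -27 kcal/mol in place of -30.6 kcal/mol.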